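How far along its path does the saddle point of this step lie, and does the step go with others of its class?

Let us take it slowly, and begin with what the drawing itself tells us about the groups at the reacting atoms: `CCOC(=O)[C:5](=[CH2:7])[C:8](C(=O)OC)=[N+:2]=[N-:1]>>CCOC(=O)[C:5]1=[C:8](C(=O)OC)[N:2]=[N:1][CH2:7]1`. C5 carries an ethyl ester group, joined through its carbonyl carbon. C8 carries a methyl ester group, joined the same way. Those two carbons are bonded to each other, so the two ester groups stand on neighbouring atoms. C7 is a methylene end: it bears two hydrogens and is doubly bonded to C5. The two nitrogens bear no substituent at all; N2 is attached to C8 and N1 is the terminal atom. In the reactant N2 has a formal positive charge and N1 a formal negative charge. As drawn, from left to right, this step is a 1,5-electrocyclisation of a vinyldiazo compound to a 3H-pyrazole.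

Now walk through what changes, atom by atom. Look at the two ends of the open chain, C7 and N1. They are not bonded in the reactant, and they are bonded in the product: C7-N1 forms, and it is the one new bond of the step. With it a five-membered ring closes, made of C5, C8, N2, N1 and C7. No bond breaks as drawn. C7-C5 drops to a single bond, and C7 stays a methylene group, now a ring member between C5 and N1 with its two hydrogens still in place. C5-C8 rises to a double bond, and it carries the two ester groups on its two carbons in the product. C8-N2 drops to a single bond. N2-N1 is drawn as a double bond on both sides of the arrow. The formal charges of the reactant are gone in the product, which is neutral at every atom as drawn. No hydrogen moves anywhere in the step, and both ester groups stay on the atoms that carried them from the start.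

How far a bond has come means the share that it has made of its change in Wiberg bond order between the path's two ends; energies are electronic, at B3LYP-D3(BJ)/def2-SVP, in the gas phase, counted from the minimum at the reactant end of the path. 29.2 kcal/mol up to the saddle point, 0.0 kcal/mol from end to end of the path. The saddle point has C7-N1 at 2.15 Å (bond order 0.46). There the forming bond has come 43% of its way; in its class, 58 steps computed alike, the median is 41% and eight of ten lie between 38% and 43%: this step lies at the upper edge of that span. Of these steps the half with a reaction energy of -2.4 kcal/mol or under has its saddle points at a median of 40%, the other half at 42%: in this class the bonds have come less far at the saddle points of the steps with the lower reaction energies; this step is of the half with the higher reaction energies. Its class beside two others computed alike, in the order of their median reaction energies; each gives that median and the median of how far the bonds have come at the saddle points: a Diels-Alder reaction, 3,848 steps: -34.9 kcal/mol, 35%; a transfer of two hydrogens from formic acid to a carbonyl group, drawn as one step, 66 steps: -17.7 kcal/mol, 42%; this step's class, 58 steps: -2.4 kcal/mol, 41%. At the more reliable ωB97M-V/def2-TZVP the median reaction energy for this step's class would be about -9 kcal/mol in place of -2.4 kcal/mol.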